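`COC(=O)[C@@:8]12[CH:6]=[CH:1][C@@H:11]([C:4](=O)[O:10]1)[CH:2]=[C:5]2C`

Start with what sits where. C8 is quaternary: it carries the methyl ester group and is bonded to O10, C6 and C5. Its neighbour C5 carries a methyl group and is double-bonded to C2. C11 is the other bridgehead: it has one hydrogen and is bonded to C1, C2 and the carbonyl carbon C4. C6 and C1 share the second drawn carbon-carbon double bond. The six carbons C8, C6, C1, C11, C2 and C5 form a ring, and C4 and O10 make up the lactone bridge from C11 across to C8.

The step as drawn: `COC(=O)[C@@:8]12[CH:6]=[CH:1][C@@H:11]([C:4](=O)[O:10]1)[CH:2]=[C:5]2C>>COC(=O)[c:8]1[cH:6][cH:1][cH:11][cH:2][c:5]1C.O=[C:4]=[O:10]`

As drawn, from left to right, this step is a retro-Diels-Alder loss of carbon dioxide from the bicyclic adduct of a 2-pyrone and an alkyne.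

In the drawing, C11-C4 and C8-O10 break. C4 and O10 leave with the carbonyl oxygen as `O=C=O`. The six ring carbons remain as the benzene ring of `COC(=O)[c:8]1[cH:6][cH:1][cH:11][cH:2][c:5]1C`, with the ester group on C8 and the methyl group on C5.

From the structures one would expect a large driving force, since a bicyclic lactone would give a benzene ring and carbon dioxide. The forecaster reasoned that such a driving force would put the transition state in a central position. The forecaster expected the new benzene ring to bring the barrier below that of an ordinary carbocyclic adduct, and it guessed a figure for that barrier. The forecaster reasoned that the more polar C8-O10 would loosen first and that the less polar C11-C4 would lag. It reasoned that the carbonyl next to O10 would assist that loosening and that C8 could bear the developing electron deficiency. It expected one concerted stage through a single transition state with no intermediate.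

For the energies, barriers are counted from the minimum at the reactant end of the path; unless something else is named they are given in electronic energy, in the gas phase, at B3LYP-D3(BJ)/def2-SVP. For the bonds, charges are IAO charges and bond orders are Wiberg bond orders in the IAO basis.

Where on the path does the transition state lie? The transition state lies at 34% of the stretch of the path in which the bonds change. The blind forecast that the transition state would be central does not hold: the two breaking bonds have made 36% of their change in bond order at the transition state, on average: by that measure (under 40% early, over 60% late) it is early; where it lies on the way, in per cent of the stretch, is another measure.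

How high is that saddle point? The calculation gives a barrier in electronic energy above the minimum at the reactant end of the path at ωB97M-V/def2-TZVP//B3LYP-D3(BJ)/def2-SVP in the gas phase that comes to 19.4 kcal/mol. Right beside it stands a barrier in electronic energy above the minimum at the reactant end of the path at B3LYP-D3(BJ)/def2-SVP in the gas phase that comes to 13.8 kcal/mol. The blind forecast of 27.0 kcal/mol for the barrier in electronic energy above the minimum at the reactant end of the path at B3LYP-D3(BJ)/def2-SVP in the gas phase was 13.2 kcal/mol too high.

Do C8-O10 and C11-C4 change together or one after the other? C8-O10 reaches half of its change at 35% of the stretch of the path in which the bonds change; C11-C4 reaches half of its change at 53% of that stretch. On the sequence, the blind forecast that C8-O10 would change before C11-C4 along the path holds: along the path C8-O10 changes before C11-C4.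

The atoms to look at now are C8, O10, C11 and C4. At 51% of the stretch of the path in which the bonds change the electronic energy at B3LYP-D3(BJ)/def2-SVP in the gas phase is 9.1 kcal/mol above the minimum at the reactant end of the path, with C11-C4 at 1.86 Å (bond order 0.47), C8-O10 at 2.06 Å (0.23). Those four atoms once more: at 95% of that stretch the energy is -24.4 kcal/mol, with C11-C4 at 2.33 Å (bond order 0.09), C8-O10 at 2.34 Å (0.02).

The point at 95% of that stretch is not the path's end: its energy stands 33.8 kcal/mol above the minimum at the product end of the path. The step has a reaction energy in electronic energy between the minima at the two ends of the path at B3LYP-D3(BJ)/def2-SVP in the gas phase that comes to -58.2 kcal/mol. The blind forecast that the path would run in one stage holds: the path runs in one stage. This step's reaction energy is better taken from ωB97M-V/def2-TZVP, which on the same geometries gives -50.9 kcal/mol.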